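I begin with the bonds that form and break, and this is the step: `Cc1cc[n+]([O-])cc1Oc1cc[c:3]([Br:4])cc1.[Cu:1]<-1(<-[n]2c(-c3[n]1cccc3)cccc2)[N:2]1C(CCC1)=O>>[Cu:1]<-1([c:3]2ccc(cc2)Oc2c[n+](ccc2C)[O-])([Br:4])(<-[n]2c(cccc2)-c2[n]1cccc2)[N:2]1CCCC1=O`

As drawn, Cu1-C3 and Cu1-Br4 form while C3-Br4 breaks. Both energies and geometries rest on a neural network potential named OrbMol v2. I read the metal next. In the starting complex Cu1 bears bipyridine and a deprotonated pyrrolidinone. What happens here is an oxidative addition of an aryl halide to a neutral copper complex. Arrows in the drawing mark ligands that give both electrons of the bond. N2 is the lactam nitrogen, bonded to the carbonyl carbon. Then I read the partner. Br4 sits on C3 of a benzene ring. That ring has an ether oxygen para to C3, and the oxygen leads on to a methyl pyridine oxide. At the start the two molecules lie together as a single complex. At the start the aryl halide lies beside the complex and is not bound to Cu1, so the barrier holds its whole approach. This is one step of the cycle, from a complex taken as already formed. The complex was taken as a singlet throughout.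

The forecaster saw the drawing, the kind of step, the method and a note on the starting form, and no number. The forecaster saw Cu1 as electron-rich, pushed further by the anionic N2, yet held that this metal gave up electrons reluctantly, and it looked for a clearly uphill step with a substantial barrier. It judged the aryl bromide unactivated, the ring near neutral and offering little help to charge flowing into the breaking C3-Br4 bond. It thought the polar pyridine oxide mainly stabilised the starting complex through dipole contacts, which lifted the apparent barrier a little. It noted that the gas phase gave the polarised saddle point no help. It pictured a crowded product, in which the new bonds to C3 and Br4 only partly repaid the broken bond and the costly oxidation. From an uphill step it reasoned that the saddle point came late, with the bond from Cu1 to C3 almost formed and C3-Br4 stretched only part of the way.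

Now I turn to the calculation. OrbMol v2 imitates ωB97M-V/def2-TZVPD; a small network taught at that level on similar steps corrected the electronic energies. Zero-point energy is left out of the electronic energies. The zero is the first minimum, with gas-phase electronic energy. I find a climb of 35.7 kcal/mol to the saddle point. The start is one located arrangement of the partners, in one conformer, which need not be the lowest. For the barrier the forecast came to 30.0 kcal/mol, 5.7 kcal/mol too low. Where does the step end? The step ends 28.3 kcal/mol above its start. For the end minus the start the forecast came to 11.0 kcal/mol, 17.3 kcal/mol too low. How far has the breaking bond gone? C3-Br4 goes from 1.90 Å through 2.26 Å at the top of the barrier to 2.91 Å. On C3-Br4 in the transition state the forecaster gave 2.25 Å, which is 0.01 Å too short. Now I follow the new bonds on Cu1. Cu1-C3 is 2.04 Å at the top of the barrier and 1.90 Å in the final form. The forecast of 1.97 Å for Cu1-C3 at the transition state lay 0.07 Å too short. Cu1-Br4 passes from 2.36 Å at the top of the barrier to 2.31 Å in the final form. Cu1-N2 runs from 1.97 Å at the top of the barrier to 1.89 Å in the final form. Last, I check the angles at the metal. The angle C3-Cu1-Br4 passes from 61° at the top of the barrier to 87° in the final form. The angle N2-Cu1-C3 goes from 96° at the top of the barrier to 84° in the final form. At the end of this step one nitrogen of the chelating ligand is held only loosely by copper.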